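The question is how high the barrier of the step `CC(=O)[N-:8]/[N+:5](C)=[N:6]/C.Cl[C:1]#[CH:2]>>CC(=O)[N:8]1[N:5](C)[N:6](C)[C:1](Cl)=[CH:2]1` is, how long its two forming bonds are at the transition state, and where along the path that transition state stands.

On seeing the structures, the forecaster thought that the two ends of the dipole would differ in character.

As drawn, from left to right, this step is a 1,3-dipolar cycloaddition of an azimine to an alkyne.

Partner A is `C/[N:6]=[N+:5](\C)[N-:8]C(C)=O`, which bears N5, N6 and N8, and partner B is `[CH:2]#[C:1]Cl`, which bears C1 and C2.

The structures as drawn show what has to change. N8 bears the acetyl group and the formal negative charge. N5 stands in the middle with a methyl group and the formal positive charge, and N6 bears the other methyl group. C1 bears the chlorine, and C2 bears the hydrogen. Two bonds form, N6-C1 and N8-C2, and a ring of five atoms closes. The double bond N6-N5 drops to a single bond, and the triple bond C1-C2 ends as a double bond in the product.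

The forecaster reasoned that delocalisation into the acetyl group would temper the negative charge on N8. It reasoned that N6 would act as a neutral imine-type nitrogen beside the cationic centre. The forecaster argued that chlorine would polarise the alkyne. It expected C1 to tolerate developing negative character through the inductive pull of the halogen, and it expected C2 to be the more exposed and electrophilic site. The forecaster concluded that N8 building toward C2 should be the dominant interaction. N8-C2 should then be the shorter of the two forming bonds at the transition state. N6-C1 was expected to stay the longer, because the carbon bearing chlorine should be more encumbered and less electrophilic.

For the energy, the forecaster judged that the gap between the frontier orbitals should be modest. It expected two strong nitrogen-carbon bonds to compensate for the loss of the triple bond. It then guessed a figure for the barrier above the pre-reaction complex. The forecaster concluded that long forming distances and a fairly exothermic ring closure should make the transition state early.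

Now to the computed path, item by item, beginning with the geometry. The optimised transition state has an N6-C1 distance of 2.18 Å at the transition state. The forecast of 2.35 Å for N6-C1 was 0.17 Å too long. The second forming bond comes out with an N8-C2 distance of 2.22 Å. The forecast of 2.15 Å for N8-C2 was 0.07 Å too short, which counts as a hit. Side by side, N8-C2 at the transition state, 2.22 Å, is longer than N6-C1, 2.18 Å. In the finished ring the computed structure has an N6-C1 distance of 1.42 Å at the product end of the path and an N8-C2 distance of 1.41 Å.

The next question is how far the bonds have come. The bond orders are of Wiberg's kind, in the IAO basis and the charges are IAO charges, at B3LYP-D3(BJ)/def2-SVP. The transition state carries a bond order of 0.30 for N6-C1 at the transition state and a bond order of 0.28 for N8-C2. Among the bonds already present, the same structure shows a bond order of 2.47 for C1-C2, a bond order of 1.38 for N6-N5 and a bond order of 1.26 for N5-N8. N6-C1 has made 29% of its change in bond order, and N8-C2 has made 26% of its change in bond order. At the transition state, N6-C1 and N8-C2 are about equally far along, with a synchronicity of 0.95 at the transition state. Along the path the bonds change in one stage. On average the two forming bonds stand at 27% of their change in bond order at the transition state. The blind forecast that the transition state would be early holds: this is an early transition state.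

The energy remains. What follows is electronic energy at ωB97M-V/def2-TZVP on geometries from B3LYP-D3(BJ)/def2-SVP in the gas phase wherever nothing else is named, with each barrier counted from the complex of the two partners. On the frontier orbitals, the gap from the HOMO of partner A to the LUMO of partner B at B3LYP-D3(BJ)/def2-SVP, 7.1 eV, is larger than the gap from the HOMO of partner B to the LUMO of partner A at B3LYP-D3(BJ)/def2-SVP, 5.7 eV. Bending the two molecules into place comes at a price: the electronic distortion energy of partner A at B3LYP-D3(BJ)/def2-SVP in the gas phase, 8.0 kcal/mol, is smaller than that of partner B, 11.9 kcal/mol. Against this stands an electronic interaction energy of -13.9 kcal/mol between the two distorted partners at the transition state at B3LYP-D3(BJ)/def2-SVP in the gas phase. The 8.0 kcal/mol of electronic energy to distort partner A, the 11.9 kcal/mol of electronic energy to distort partner B and the electronic interaction energy of -13.9 kcal/mol between them add up to the barrier of 6.0 kcal/mol in electronic energy above the separated molecules at B3LYP-D3(BJ)/def2-SVP in the gas phase. The full step comes out with a -63.4 kcal/mol reaction energy in electronic energy between the minima at the two ends of the path at ωB97M-V/def2-TZVP//B3LYP-D3(BJ)/def2-SVP in the gas phase. For the climb asked about at the outset, the calculation gives a 15.4 kcal/mol barrier in electronic energy above the complex of the two partners at ωB97M-V/def2-TZVP//B3LYP-D3(BJ)/def2-SVP in the gas phase. The blind forecast of 13.0 kcal/mol for the barrier in electronic energy above the complex of the two partners at ωB97M-V/def2-TZVP//B3LYP-D3(BJ)/def2-SVP in the gas phase was 2.4 kcal/mol too low.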